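`c1ccc([CH:4]=[N+:7]=[N-:3])cc1.FC(F)(F)[C:5]#[CH:9]>>FC(F)(F)[C:5]1=[CH:9][N:3]=[N:7][C@@H:4]1c1ccccc1`

`CN(C)C(=O)[CH:4]=[N+:7]=[N-:3].FC(F)(F)[C:5]#[CH:9]>>CN(C)C(=O)[C@H:4]1[N:7]=[N:3][CH:9]=[C:5]1C(F)(F)F`

One class holds both reactions shown: taken from left to right as drawn, either one is a 1,3-dipolar cycloaddition of a diazo compound to an alkyne.

A single group separates the two reactions: the group on C4, which is phenyl in the phenyl member and dimethylcarbamoyl in the dimethylcarbamoyl member. On the left-hand side of each reaction stand two separate molecules. One is the diazo compound, an open chain of C4, N7 and N3 in which C4 carries one hydrogen and the varied group, N7 a formal positive charge and N3 a formal negative charge. The other, identical in the phenyl member and the dimethylcarbamoyl member, is an alkyne whose C5 bears a trifluoromethyl group and whose C9 bears a hydrogen. On the right-hand side of each reaction stands one molecule without formal charges, with a ring of five atoms: C4, C5, C9, N3 and N7. The right-hand side has two bonds that the left-hand side lacks, C4-C5 and N3-C9, and these close the ring. No two atoms bonded on the left-hand side are unbonded on the right-hand side. C4-N7 drops to a single bond, and C5-C9, triple on the left-hand side, is double on the right-hand side. The varied group stands directly on C4, one of the atoms whose bonds change, on each side of the reaction: at the end of the open chain on the left, on a ring atom on the right. It is joined to C4 through a ring carbon in the phenyl member and through the carbonyl carbon in the dimethylcarbamoyl member.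

Both reaction energies are defined alike: the difference between the separate, relaxed molecules of the two sides, with the left-hand side subtracted; the same structures, those optimised at B3LYP-D3(BJ)/def2-SVP, are used at both levels; lower means further towards the negative; at 1.0 kcal/mol or less apart, two reaction energies are too close to call; what is compared throughout is the electronic reaction energy in the gas phase. For the reaction energy at B3LYP-D3(BJ)/def2-SVP the calculation returns -54.5 kcal/mol for the phenyl member and -53.3 kcal/mol for the dimethylcarbamoyl member, so that the phenyl member lies 1.2 kcal/mol lower. Taken at ωB97M-V/def2-TZVP, the reaction energy is -57.7 kcal/mol in the phenyl member's case and -53.3 kcal/mol in the dimethylcarbamoyl member's; the two differ by 4.4 kcal/mol, with the phenyl member the lower. Subtracting the phenyl member's reaction energy from the dimethylcarbamoyl member's gives the energy of a formal exchange: the dimethylcarbamoyl member's reaction forwards, the phenyl member's backwards. The phenyl member's reaction energy shifts by -3.2 kcal/mol between B3LYP-D3(BJ)/def2-SVP and ωB97M-V/def2-TZVP; the dimethylcarbamoyl member's shifts by 0.0 kcal/mol; that takes the difference from +1.2 kcal/mol to +4.4 kcal/mol: a change of 3.2 kcal/mol. In this class, where 566 pairs of 491 reactions are counted, by size, reaction energies shift by 2.5 kcal/mol in the median and differences change by 0.5 kcal/mol; eight in ten differences change by no more than 1.4 kcal/mol; of 448 pairs with a lower member at B3LYP-D3(BJ)/def2-SVP, that member is still the lower at ωB97M-V/def2-TZVP in 405, the other one in 11, and the call is too close in 32; this pair was itself counted for the class. In the case of one more pair from this class, carry the difference at B3LYP-D3(BJ)/def2-SVP over unchanged; eight times out of ten the difference at ωB97M-V/def2-TZVP lies within 1.4 kcal/mol of that; in 405 of the 448 ranked pairs the lower member stays the same; for a single reaction energy the median shift is 2.5 kcal/mol: at least twice a difference's 0.5 kcal/mol; whether either level is right in itself, these counts do not say. The rule, applied to this pair, misses by 3.2 kcal/mol, outside the 1.4 kcal/mol allowed; at B3LYP-D3(BJ)/def2-SVP as at ωB97M-V/def2-TZVP, the lower reaction energy belongs to the phenyl member.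

How often such an estimate holds was counted on some computed cases of the class; for further cases it may hold less often.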